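`C[c:1]1[n:3][n:9][n:2](-c2cccc(-c3ccccc3F)c2)[n:4]1`

Start with the ring as drawn. It has five members, one carbon and four nitrogens. C1 carries a methyl group. N2 carries the aryl group, a benzene ring linked at its meta position to a second benzene ring, and that second ring has a fluorine right next to the link. N4 is bonded to both of these substituted atoms, C1 and N2. The remaining two ring atoms, N3 and N9, are bonded to each other, with N3 on C1 and N9 on N2.

The reaction as drawn is `C[c:1]1[n:3][n:9][n:2](-c2cccc(-c3ccccc3F)c2)[n:4]1>>C[C:1]#[N+:4][N-:2]c1cccc(-c2ccccc2F)c1.[N:3]#[N:9]`.

As drawn, from left to right, this step is a loss of dinitrogen from a 2,5-disubstituted tetrazole to a nitrile imine.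

Two bonds break: C1-N3 and N2-N9. N3 and N9 leave the ring as dinitrogen, drawn with a triple bond between them. What stays behind is an open chain. The methyl group remains on C1, C1 and N4 are drawn with a triple bond, N4 has the positive charge, and N2 has the negative charge and keeps the aryl group.

A chemist holding this tetrazole has two plain questions. How high is the saddle point between the ring and the open chain? And how far do the energies of this step differ from one level of theory to another?

The saddle point and the minima on both sides were optimised at B3LYP-D3(BJ)/def2-SVP, and every other level is a single point on those structures. For what comes next, barriers are counted from the minimum at the reactant end of the path; unless something else is named they are given in electronic energy, in the gas phase, at B3LYP-D3(BJ)/def2-SVP.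

On the way from the ring to the saddle point, the calculation finds a barrier in electronic energy above the minimum at the reactant end of the path at B3LYP-D3(BJ)/def2-SVP in the gas phase that comes to 39.4 kcal/mol. Between the ring and the products stands a reaction energy in electronic energy between the minima at the two ends of the path at B3LYP-D3(BJ)/def2-SVP in the gas phase that comes to 18.6 kcal/mol.

What do those structures give once the basis set stays and another functional takes over? The saddle point now has a barrier in electronic energy above the minimum at the reactant end of the path at ωB97X-D/def2-SVP//B3LYP-D3(BJ)/def2-SVP in the gas phase that comes to 50.0 kcal/mol. The two ends of the path are separated by a reaction energy in electronic energy between the minima at the two ends of the path at ωB97X-D/def2-SVP//B3LYP-D3(BJ)/def2-SVP in the gas phase that comes to 25.8 kcal/mol. Set against the geometry's own level, in electronic energy in the gas phase, the change from B3LYP-D3(BJ)/def2-SVP to ωB97X-D/def2-SVP//B3LYP-D3(BJ)/def2-SVP raises the barrier, counted from the minimum at the reactant end of the path, by 10.6 kcal/mol.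

Next comes a single point with another functional and another basis set. The ring here faces a barrier in electronic energy above the minimum at the reactant end of the path at M06-2X/6-311+G(d,p)//B3LYP-D3(BJ)/def2-SVP in the gas phase that comes to 45.1 kcal/mol. For the ring and the products, the figure is a reaction energy in electronic energy between the minima at the two ends of the path at M06-2X/6-311+G(d,p)//B3LYP-D3(BJ)/def2-SVP in the gas phase that comes to 17.1 kcal/mol. As a shift, in electronic energy in the gas phase, the change from B3LYP-D3(BJ)/def2-SVP to M06-2X/6-311+G(d,p)//B3LYP-D3(BJ)/def2-SVP raises the barrier, counted from the minimum at the reactant end of the path, by 5.7 kcal/mol.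

One more single point remains, again with its own functional and basis set. The computed saddle point has a barrier in electronic energy above the minimum at the reactant end of the path at ωB97M-V/def2-TZVP//B3LYP-D3(BJ)/def2-SVP in the gas phase that comes to 46.9 kcal/mol. The products stand at a reaction energy in electronic energy between the minima at the two ends of the path at ωB97M-V/def2-TZVP//B3LYP-D3(BJ)/def2-SVP in the gas phase that comes to 20.4 kcal/mol. Against the geometry's own level, in electronic energy in the gas phase, the change from B3LYP-D3(BJ)/def2-SVP to ωB97M-V/def2-TZVP//B3LYP-D3(BJ)/def2-SVP raises the barrier, counted from the minimum at the reactant end of the path, by 7.5 kcal/mol.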